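In `[CH:6]#[N+:9][NH-:2].CNC(=O)[CH:7]=[CH2:3]>>CNC(=O)[C@H:7]1[CH:6]=[N:9][NH:2][CH2:3]1`, C6-C7 and N2-C3 are the bonds that have to be made. None of the bonds already there is lost: C6-N9 drops to a double bond, and C7-C3 drops to a single bond. As drawn, from left to right, this step is a 1,3-dipolar cycloaddition of a nitrile imine to an alkene.

The three-atom partner `[CH:6]#[N+:9][NH-:2]` is a chain of C6, N9 and N2 with a hydrogen at each end. C6 is triply bonded to N9, which bears the formal positive charge. N2 is joined to N9 by a single bond, drawn single on both sides of the reaction, and bears the formal negative charge. Neither end of the chain carries any group beyond its hydrogen. The alkene partner `CNC(=O)[CH:7]=[CH2:3]` is a secondary amide. C7 and C3 share the double bond; C7 carries one hydrogen and the carbonyl carbon of the amide group, and C3 is a bare methylene end. The amide nitrogen bears a methyl group and one hydrogen, and neither the carbonyl group nor that nitrogen is among the reacting atoms. C6 thus meets the carbon that bears the amide group, and N2 meets the methylene end. The product `CNC(=O)[C@H:7]1[CH:6]=[N:9][NH:2][CH2:3]1` has a new five-membered ring, with its one double bond between C6 and N9. C7 is now a stereocentre bearing the amide group and one hydrogen, C3 is a ring methylene, N2 bears its hydrogen, and both formal charges are gone. At the saddle point the reacting atoms form a ring of five atoms, and the amide carbonyl group is s-cis to the reacting C7-C3 double bond.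

On geometries from B3LYP-D3(BJ)/def2-SVP throughout: electronic energies in the gas phase, with barriers from the complex of the two partners. From the separated molecules this step's barrier at B3LYP-D3(BJ)/def2-SVP reads 1.6 kcal/mol; they first bind to a complex 9.8 kcal/mol below them, and from that complex the barriers here are counted. One caution: in a basis of this size each partner borrows the other's basis functions once the two are close, which lowers the complex and the transition state by a few kcal/mol against the separated molecules (basis-set superposition). At B3LYP-D3(BJ)/def2-SVP this step's barrier is 11.4 kcal/mol, at ωB97M-V/def2-TZVP 11.8 kcal/mol: a move by +0.4 kcal/mol. The 285 steps of its class computed alike show +1.8 kcal/mol in the median for that change, eight of ten between +0.5 kcal/mol and +3.1 kcal/mol: this step lies under the lower end of that span. In eight of ten or more of these steps the class's median, added to the barrier at B3LYP-D3(BJ)/def2-SVP, gave the barrier at ωB97M-V/def2-TZVP to within 1.3 kcal/mol: on a next step of the class computed alike allow for that much. For this step the sum is 13.2 kcal/mol and the barrier at ωB97M-V/def2-TZVP 11.8 kcal/mol: 1.4 kcal/mol apart, outside the allowance; with nothing added the two barriers lie 0.4 kcal/mol apart; this step is one of the 285 steps counted.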